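`C[C@H:5]1[CH:1]=[C:8](Cl)[CH2:7][C:4](=O)[O:9]1`

A: Look at the groups first. C5 carries a methyl group and is bonded to the ring oxygen O9 and to C1. C1 is double-bonded to C8, and C8 carries the chlorine. C7 is a methylene joining C8 to the carbonyl carbon C4, and C4 is bonded to O9. The drawn ring has six atoms. The whole step reads `C[C@H:5]1[CH:1]=[C:8](Cl)[CH2:7][C:4](=O)[O:9]1>>C/[CH:5]=[CH:1]\[C:8](Cl)=[CH2:7].O=[C:4]=[O:9]`.

B: Which bonds have to go?

A: C7-C4 breaks and C5-O9 breaks. The carbons C5, C1, C8 and C7 stay joined as the diene `[CH2:7]=[C:8](Cl)/[CH:1]=[CH:5]\C`, and C4 leaves with its two oxygens as `O=[C:4]=[O:9]`. On the drawn structures, C7-C8 rises to a double bond. C1-C5 rises to a double bond as well. C8-C1 drops to a single bond, and O9-C4 rises to a double bond.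

The step drawn here, read from left to right, is a retro-hetero-Diels-Alder loss of carbon dioxide from a 3,6-dihydro-2-pyranone to a diene.

B: What would one expect from the structures alone?

A: The forecaster pictured a single fragmentation with no intermediate. Both breaking bonds should lengthen across the same transition state. The forecaster reasoned that the path would run in one stage.

B: Would the two breaking bonds be equivalent?

A: The forecaster argued that they would differ. Stretching C5-O9 should build partial cationic character at C5 that the methyl group and the neighbouring double bond would stabilize. The forecaster reasoned that O9 would readily accept partial negative charge. C7-C4 should have little polar assistance. The forecaster concluded that C5-O9 would lead and that C7-C4 would lag.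

B: And where would the transition state sit?

A: It should sit near the middle of the path, with C5-O9 well stretched and C7-C4 partly stretched. The forecaster reasoned that the barrier would be set by two ring bonds lost against a conjugated diene and carbon dioxide gained.

B: Then let us walk along the path. What conventions do the numbers carry?

A: Energies are given in electronic energy at B3LYP-D3(BJ)/def2-SVP in the gas phase, unless something else is named, and a barrier is counted from the minimum at the reactant end of the path. By bond order is meant the Wiberg bond order in the IAO basis, by charge the IAO charge.

B: Keep your eye on the two breaking bonds, C7-C4 and C5-O9. Where do they stand near the start of the stretch in which the bonds change?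

A: In the calculation, 5% into the stretch of the path in which the bonds change, the electronic energy at B3LYP-D3(BJ)/def2-SVP in the gas phase stands at 14.2 kcal/mol above the minimum at the reactant end of the path; C7-C4 is 1.53 Å long (bond order 0.93), C5-O9 is 1.64 Å long (0.81).

B: Stay with the same two bonds and move on toward the middle of that stretch. How long are they there, and what has the oxygen bond kept of its bond order?

A: On the computed path, 51% into that stretch the energy stands at 41.6 kcal/mol; C7-C4 is 1.72 Å long (bond order 0.68), C5-O9 is 2.21 Å long (0.29). The point at 51% of that stretch is not the path's end: its energy stands 40.6 kcal/mol above the minimum at the product end of the path. The step has a 1.0 kcal/mol reaction energy in electronic energy between the minima at the two ends of the path at B3LYP-D3(BJ)/def2-SVP in the gas phase.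

B: Where on that stretch does the transition state lie?

A: The transition state lies at 55% of the stretch of the path in which the bonds change. The blind forecast that the transition state would be central holds: judged by how far the bond changes have come, the transition state is central.

B: Do the two breaking bonds change together, or one after the other?

A: C5-O9 is half changed at 40% of the stretch of the path in which the bonds change, and C7-C4 is half changed at 64% of that stretch. At the transition state, C5-O9 is further along than C7-C4. On the sequence, the blind forecast that C5-O9 would change before C7-C4 along the path holds: along the path C5-O9 changes before C7-C4.

B: Does anything along the way split the path into parts?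

A: As for the shape of the path, the forecast that the path would run in one stage holds: along the path the bonds change in one stage.

B: That leaves the height. How high is the barrier?

A: The calculation gives a barrier of 41.9 kcal/mol in electronic energy above the minimum at the reactant end of the path at B3LYP-D3(BJ)/def2-SVP in the gas phase. Beside it stands a barrier of 48.5 kcal/mol in electronic energy above the minimum at the reactant end of the path at ωB97M-V/def2-TZVP//B3LYP-D3(BJ)/def2-SVP in the gas phase. The blind forecast of 37.0 kcal/mol for the barrier in electronic energy above the minimum at the reactant end of the path at B3LYP-D3(BJ)/def2-SVP in the gas phase lies 4.9 kcal/mol under the calculated value.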